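What can be read off the structures as drawn, before anything is computed? The diene `F/[CH:3]=[CH:6]/[CH:2]=[CH2:7]` carries a fluorine on its terminal carbon C3, and its other terminal carbon, C7, is a methylene end. The aldehyde `Clc1ccccc1[CH:1]=[O:9]` has C1 double-bonded to O9, and C1 also bears a benzene ring with a chlorine on the ring carbon next to the point of attachment.

Which bonds must form? That depends on which end of the diene takes the oxygen. In the meta regiochemistry, drawn as `F/[CH:3]=[CH:6]/[CH:2]=[CH2:7].Clc1ccccc1[CH:1]=[O:9]>>F[C@@H:3]1[CH:6]=[CH:2][CH2:7][C@H:1](c2ccccc2Cl)[O:9]1`, C7-C1 forms and C3-O9 forms. The fluorinated carbon then ends up bonded to the ring oxygen. In the ortho regiochemistry, drawn as `F/[CH:3]=[CH:6]/[CH:2]=[CH2:7].Clc1ccccc1[CH:1]=[O:9]>>F[C@@H:3]1[CH:6]=[CH:2][CH2:7][O:9][C@H:1]1c1ccccc1Cl`, C3-C1 forms and C7-O9 forms. The fluorinated carbon then ends up bonded to the carbon that bears the aryl group. In every drawn product C1-O9, C3-C6 and C2-C7 drop to single bonds and C2-C6 rises to a double bond. The drawn products are six-membered rings holding one oxygen.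

What separates paths that make the same bonds? A name: each regiochemistry is reached by an endo and an exo path, four paths in all. The endo meta path leads to `F[C@@H]1C=CC[C@H](c2ccccc2Cl)O1`, the exo meta path to `F[C@H]1C=CC[C@H](c2ccccc2Cl)O1`, the endo ortho path to `F[C@@H]1C=CCO[C@@H]1c1ccccc1Cl` and the exo ortho path to `F[C@@H]1C=CCO[C@H]1c1ccccc1Cl`. At the transition state of each, the reacting atoms form a ring of six atoms.

What might one guess from these structures alone? The forecaster reasoned that the fluorine on C3 would concentrate the nucleophilic character of the diene at C7. C1 should be the electrophilic end of the aldehyde, made more so by the chlorinated ring. The forecaster expected that C7 would pair with C1 and O9 with C3, and that a fluorine next to the ring oxygen would already help at the transition state. The ortho paths would set two substituted carbons side by side, against the polarization of the diene. The forecaster expected that both ortho barriers would lie clearly above both meta barriers. Within each regiochemistry the aryl group should get in the way of the diene in the endo arrangement. The forecaster judged that an aryl aldehyde would have little to gain from endo, and that exo would lie lower in both pairs.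

The setting, unless another is named: electronic energy, ωB97M-V/def2-TZVP//B3LYP-D3(BJ)/def2-SVP, the gas phase, with a barrier measured from the separated molecules. The blind forecast that the barriers would rise in the order the exo meta path, the endo meta path, the exo ortho path and the endo ortho path does not hold: in rising order of the barrier in electronic energy above the separated molecules at ωB97M-V/def2-TZVP//B3LYP-D3(BJ)/def2-SVP in the gas phase: the endo meta path, 19.5 kcal/mol; the exo meta path, 21.8 kcal/mol; the endo ortho path, 25.7 kcal/mol; the exo ortho path, 27.6 kcal/mol.

Where does that leave the two meta paths, which share their bonds and differ by name? The endo meta path is favoured over the exo meta path, of the paths computed, and the barrier in electronic energy above the separated molecules at ωB97M-V/def2-TZVP//B3LYP-D3(BJ)/def2-SVP in the gas phase of the endo meta path lies 2.3 kcal/mol below that of the exo meta path. And the ortho paths, set against that same reference? The barrier in electronic energy above the separated molecules at ωB97M-V/def2-TZVP//B3LYP-D3(BJ)/def2-SVP in the gas phase of the endo ortho path lies 6.2 kcal/mol above that of the endo meta path. The barrier in electronic energy above the separated molecules at ωB97M-V/def2-TZVP//B3LYP-D3(BJ)/def2-SVP in the gas phase of the exo ortho path lies 8.1 kcal/mol above that of the endo meta path. Across all four, the calculation finds a range of 8.1 kcal/mol between the lowest and the highest value of the barrier in electronic energy above the separated molecules at ωB97M-V/def2-TZVP//B3LYP-D3(BJ)/def2-SVP in the gas phase in the series.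

What do the transition states themselves look like? Charges are IAO charges and bond orders are Wiberg bond orders in the IAO basis, at B3LYP-D3(BJ)/def2-SVP. How far have the forming bonds come? On average the two forming bonds stand at 40% of their change in bond order at the transition state of the endo meta path, and on average the two forming bonds stand at 40% of their change in bond order at the transition state of the exo meta path. For the ortho paths, on average the two forming bonds stand at 44% of their change in bond order at the transition state of the endo ortho path, and on average the two forming bonds stand at 43% of their change in bond order at the transition state of the exo ortho path. Where does each saddle point stand on its path? The transition state of the endo meta path is central, while the transition state of the exo meta path is early. The transition state of the endo ortho path is central, and the transition state of the exo ortho path is central.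

Do the two new bonds keep pace with each other? In rising order of the synchronicity at the transition state: the endo meta path, 0.90, and the exo meta path, 0.91, about the same; the endo ortho path, 0.97, and the exo ortho path, 0.97, about the same. For the ortho paths the bonds can be named: at the transition state of the endo ortho path, C7-O9 and C3-C1 are about equally far along, and C7-O9 and C3-C1 are about equally far along at the transition state of the exo ortho path.

Now the reaction energies. In rising order of the reaction energy in electronic energy between the separate, relaxed molecules of the two sides at ωB97M-V/def2-TZVP//B3LYP-D3(BJ)/def2-SVP in the gas phase: the exo meta path, -35.4 kcal/mol; the endo meta path, -30.9 kcal/mol; the endo ortho path, -26.3 kcal/mol, and the exo ortho path, -25.3 kcal/mol, about the same. Does the reaction energy go along with the barrier here?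

Among the four paths, in four of the five pairs that differ in both, the lower barrier in electronic energy above the separated molecules at ωB97M-V/def2-TZVP//B3LYP-D3(BJ)/def2-SVP in the gas phase goes with the lower reaction energy between the separate, relaxed molecules of the two sides, in the other one with the higher; in one further pair the barrier differs though the reaction energy does not.

What charge does C7 carry at the saddle point? The calculation has C7 with a charge of -0.30 e at the transition state of the endo meta path and C7 with a charge of -0.30 e at the transition state of the exo meta path. The ortho paths show C7 with a charge of -0.12 e at the transition state of the endo ortho path and C7 with a charge of -0.12 e at the transition state of the exo ortho path. And the oxygen? In rising order of the charge on O9 at the transition state: the endo meta path, -0.45 e, and the exo meta path, -0.45 e, about the same; the endo ortho path, -0.42 e, and the exo ortho path, -0.42 e, about the same. Does the charge on O9 at the transition state go along with the barrier?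

Among the four paths, in every pair that differs in both, the lower barrier in electronic energy above the separated molecules at ωB97M-V/def2-TZVP//B3LYP-D3(BJ)/def2-SVP in the gas phase goes with the more negative charge on O9 at the transition state; in two further pairs the barrier differs though that charge does not.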